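Let us look at what has to be made and broken in `[CH3:9][OH:4].C[C:7](C(F)F)=[O:8]>>[CH2:9]=[O:4].C[C@H:7](C(F)F)[OH:8]`: H9-C7 and H4-O8 form, H9-C9 and O4-H4 break. Reading across the board, H9 leaves C9 of the alcohol `[CH3:9][OH:4]` and lands on C7, the carbonyl carbon of `C[C:7](=[O:8])C(F)F`, which also carries a methyl group and a difluoromethyl group. H4 leaves O4 and lands on O8 in the same step. Across the arrow, C9-O4 rises to a double bond and C7-O8 drops to a single bond. The products on the right are `C=O` and `C[C@@H](O)C(F)F`. As drawn, from left to right, this step is an uncatalysed transfer of two hydrogens from an alcohol to a carbonyl group.

The drawing gives us the atoms and stops there. How high is the saddle point above the two molecules? How far apart in energy do the two sides of the arrow lie? And how much does each answer shift when we ask another level?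

We start with the level at which the geometries are found: the saddle point and the minima on both sides are optimised at B3LYP-D3(BJ)/def2-SVP in the gas phase. Every other level on our board is a single point on those geometries. One convention for the board: unless the sentence names something else, read every energy as electronic energy at B3LYP-D3(BJ)/def2-SVP in the gas phase and every barrier as measured from the separated molecules. The calculation gives a barrier of 21.1 kcal/mol at B3LYP-D3(BJ)/def2-SVP in the gas phase, in electronic energy, above the separated molecules. Beside it we write a 1.3 kcal/mol reaction energy at B3LYP-D3(BJ)/def2-SVP in the gas phase, in electronic energy, between the separate, relaxed molecules of the two sides.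

Now we leave the geometries alone and go through the other names in order. We begin with B3LYP/def2-SVP, the same name with the dispersion term struck out. That level brings a barrier of 25.1 kcal/mol at B3LYP/def2-SVP//B3LYP-D3(BJ)/def2-SVP in the gas phase, in electronic energy, above the separated molecules. Its second entry is a 1.9 kcal/mol reaction energy at B3LYP/def2-SVP//B3LYP-D3(BJ)/def2-SVP in the gas phase, in electronic energy, between the separate, relaxed molecules of the two sides. At B3LYP-D3(BJ)/def2-SVP, in electronic energy, the D3(BJ) dispersion term lowers the barrier, counted from the separated molecules, by 4.0 kcal/mol.

The next name on the board is M06-2X/6-31G(d), and then comes M06-2X/6-311+G(d,p), with the other basis set. For the former we note a barrier of 27.6 kcal/mol at M06-2X/6-31G(d)//B3LYP-D3(BJ)/def2-SVP in the gas phase, in electronic energy, above the separated molecules. Next to it goes a 1.0 kcal/mol reaction energy at M06-2X/6-31G(d)//B3LYP-D3(BJ)/def2-SVP in the gas phase, in electronic energy, between the separate, relaxed molecules of the two sides. Set against B3LYP-D3(BJ)/def2-SVP, M06-2X/6-31G(d)//B3LYP-D3(BJ)/def2-SVP raises the barrier, counted from the separated molecules, by 6.5 kcal/mol; both barriers are in electronic energy in the gas phase.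

One column remains. There the calculation returns a barrier of 29.3 kcal/mol at M06-2X/6-311+G(d,p)//B3LYP-D3(BJ)/def2-SVP in the gas phase, in electronic energy, above the separated molecules. We close the column with a 1.1 kcal/mol reaction energy at M06-2X/6-311+G(d,p)//B3LYP-D3(BJ)/def2-SVP in the gas phase, in electronic energy, between the separate, relaxed molecules of the two sides. Set against B3LYP-D3(BJ)/def2-SVP, M06-2X/6-311+G(d,p)//B3LYP-D3(BJ)/def2-SVP raises the barrier, counted from the separated molecules, by 8.2 kcal/mol; both barriers are in electronic energy in the gas phase.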